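In `C[C:11]1=[CH:4][C@H:8]2[C:7](=O)[O:2][C@:3]1(C(F)(F)F)[CH:10]=[CH:6]2>>O=[C:7]=[O:2].C[c:11]1[c:3](C(F)(F)F)[cH:10][cH:6][cH:8][cH:4]1`, which bonds have to be made and broken, and how high is the barrier?

The step drawn here, read from left to right, is a retro-Diels-Alder loss of carbon dioxide from the bicyclic adduct of a 2-pyrone and an alkyne.

C8-C7 and C3-O2 have to be broken, and no bond has to be made. The reactant `C[C:11]1=[CH:4][C@@H:8]2[CH:6]=[CH:10][C@@:3]1(C(F)(F)F)[O:2][C:7]2=O` is a bicyclic lactone with C3 and C8 as its bridgeheads. Three bridges of two atoms each join them: C11 and C4, linked by a double bond; C10 and C6, linked by a double bond; and the lactone bridge of O2 and C7, where C7 carries the carbonyl oxygen. C3 bears the trifluoromethyl group, and C8 bears a hydrogen. The methyl group stands on C11. The six carbons C3, C11, C4, C8, C6 and C10 make up a ring as drawn, and this ring is the new benzene ring of `C[c:11]1[cH:4][cH:8][cH:6][cH:10][c:3]1C(F)(F)F`, where C3 and C8 each have only ring carbons and one substituent as neighbours. The lactone bridge departs as `O=[C:7]=[O:2]`, with C7 now doubly bonded to O2 as well as to its carbonyl oxygen.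

Counted from the reactant at its lowest located minimum: electronic energies, gas phase, geometries from B3LYP-D3(BJ)/def2-SVP throughout. -1.6 kcal/mol: by so much this step's barrier moves from B3LYP-D3(BJ)/def2-SVP, 16.1 kcal/mol, to B3LYP-D3(BJ)/def2-TZVP, 14.5 kcal/mol. The 357 steps of its class computed alike show -1.6 kcal/mol in the median for that change, eight of ten between -2.0 kcal/mol and -1.3 kcal/mol: this step lies inside that span. What carries over to a next step computed alike is the barrier at B3LYP-D3(BJ)/def2-SVP plus the class's median, with an allowance of 0.4 kcal/mol, as an estimate of the barrier at B3LYP-D3(BJ)/def2-TZVP: of the steps counted, eight of ten or more bear that out. Taken as it is, this step's barrier at B3LYP-D3(BJ)/def2-SVP misses the one at B3LYP-D3(BJ)/def2-TZVP by 1.6 kcal/mol; the class's median added gives a sum of 14.5 kcal/mol, 0.0 kcal/mol away: within the allowance. This step belongs to the 357 steps counted. This step's barrier is better taken from ωB97M-V/def2-TZVP, which on the same geometries gives 21.6 kcal/mol.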